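Start with the drawing, `C/[N:6]=[N+:8](\C)[N-:4]c1ccc(F)cc1.C[C:5]#[CH:3]>>C[N:6]1[N:8](C)[N:4](c2ccc(F)cc2)[CH:3]=[C:5]1C`, and with what sits on the reacting atoms. Partner A is `C/[N:6]=[N+:8](\C)[N-:4]c1ccc(F)cc1`, which bears N4, N6 and N8, and partner B is `[CH:3]#[C:5]C`, which bears C3 and C5. N4 bears the para-fluorophenyl group, the central N8 bears a methyl group, and N6 bears a methyl group as well. On the alkyne, C3 bears a hydrogen and C5 a methyl group.

The step drawn here, read from left to right, is a 1,3-dipolar cycloaddition of an azimine to an alkyne.

Which bonds have to change? N6-C5 and N4-C3 form, and a five-membered ring of N4, N8, N6, C5 and C3 closes. In the product N6-N8 drops to a single bond, and the triple bond C5-C3 drops to a double bond. Two measures will serve for the bonds below: charges are IAO charges and bond orders are Wiberg bond orders in the IAO basis, at B3LYP-D3(BJ)/def2-SVP.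

Would the two new bonds keep pace? The forecaster reasoned that the anionic terminus N4 should be the most nucleophilic end of the dipole and should attack C3, the unsubstituted end of the alkyne. It expected the contact of the neutral N6 with the methyl-bearing C5 to be electronically less favourable. The forecaster expected N4-C3 to be clearly shorter and further along than N6-C5 at the transition state. For the height of the climb, the forecaster judged that the alkyne would be an unactivated partner and that joining two molecules into one would add an entropic cost to the electronic barrier.

What does the saddle point look like? The calculation locates one with a single imaginary frequency of 442i cm-1, and its geometry shows N6-C5 at 2.11 Å and N4-C3 at 2.16 Å at the transition state. The forecast of 2.35 Å for N6-C5 was 0.24 Å too long. Turning to N4-C3, the forecast of 2.15 Å for N4-C3 was 0.01 Å too short, which counts as a hit. For comparison, the finished ring has an N6-C5 distance of 1.40 Å at the product end of the path and an N4-C3 distance of 1.44 Å.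

How far has each bond come at that point? N6-C5 has covered 33% of the way to its product bond order at the transition state, and N4-C3 has covered 33% of the way to its product bond order. The existing bonds of the ring show N6-N8 with a bond order of 1.27, N8-N4 with a bond order of 1.27 and C5-C3 with a bond order of 2.45. The blind forecast that N4-C3 would be further along than N6-C5 at the transition state does not hold: at the transition state, N6-C5 and N4-C3 are about equally far along.

What does the whole path look like, then? Along the path N4-C3 and N6-C5 change together. The path has a single stage, and this is an early transition state.

How high is the climb to the saddle point? For the energies, what follows is free energy (harmonic, 1 atm) at ωB97M-V/def2-TZVP on geometries from B3LYP-D3(BJ)/def2-SVP in the gas phase wherever nothing else is named, with each barrier counted from the separated molecules. The barrier in free energy (harmonic, 1 atm) above the separated molecules in the gas phase, always with the saddle point and the minima on both sides as optimised at B3LYP-D3(BJ)/def2-SVP, comes to 27.9 kcal/mol at B3LYP-D3(BJ)/def2-SVP, 31.8 kcal/mol at B3LYP-D3(BJ)/def2-TZVP, 30.4 kcal/mol at M06-2X/6-311+G(d,p), 32.5 kcal/mol at M06-2X/def2-TZVP and 31.3 kcal/mol at ωB97M-V/def2-TZVP. The blind forecast of 29.0 kcal/mol for the barrier in free energy (harmonic, 1 atm) above the separated molecules at ωB97M-V/def2-TZVP//B3LYP-D3(BJ)/def2-SVP in the gas phase was 2.3 kcal/mol too low.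

Where does the step end? The ring closes with a -39.9 kcal/mol reaction energy in free energy (harmonic, 1 atm) between the separate, relaxed molecules of the two sides at ωB97M-V/def2-TZVP//B3LYP-D3(BJ)/def2-SVP in the gas phase.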